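`Br[C:9](=[CH2:1])[CH:3]=[O:4].CO[C:2](OC)=[CH2:7]`

Two bonds have to be made, C1-C2 and O4-C7, and none has to be broken outright, in `Br[C:9](=[CH2:1])[CH:3]=[O:4].CO[C:2](OC)=[CH2:7]>>CO[C:2]1(OC)[CH2:1][C:9](Br)=[CH:3][O:4][CH2:7]1`.

The step drawn here, read from left to right, is a hetero-Diels-Alder reaction of a heterodiene with an alkene.

The heterodiene is `Br[C:9](=[CH2:1])[CH:3]=[O:4]`, a chain of four atoms. C1 is a methylene end, double-bonded to C9. C9 carries the bromine and is singly bonded to C3. C3 has one hydrogen and is double-bonded to the carbonyl oxygen O4. So this is an aldehyde with a bromine on the carbon next to the carbonyl carbon, and the chain C1, C9, C3, O4 has a double bond at each end and a single bond in the middle.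

The alkene is `CO[C:2](OC)=[CH2:7]`. C2 carries two methoxy groups and no hydrogen, and C7 is a methylene end with two hydrogens. Neither molecule has a ring.

The pairing of the ends is set by the drawn product: the methylene end C1 bonds to the dimethoxy carbon C2, and the oxygen O4 bonds to the methylene carbon C7.

The drawn double bonds shift in the same step. C1-C9 drops to a single bond, C3-O4 drops to a single bond, and C2-C7 drops to a single bond. C9-C3 rises to a double bond.

The product is `CO[C:2]1(OC)[CH2:7][O:4][CH:3]=[C:9](Br)[CH2:1]1`. New in it is a six-membered ring holding one oxygen, closed by C1-C2 and O4-C7. C2 is now a ring carbon bearing both methoxy groups, O4 is a ring ether oxygen, and the bromine sits on a ring alkene carbon.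

Both barriers are electronic energies in the gas phase, counted from the separated molecules, on geometries from B3LYP-D3(BJ)/def2-SVP.

The barrier of this step: 27.2 kcal/mol at B3LYP-D3(BJ)/def2-SVP; 32.0 kcal/mol at B3LYP-D3(BJ)/def2-TZVP; the move, +4.8 kcal/mol.

For that change the class's median is +3.8 kcal/mol over 153 steps computed alike; eight of ten lie between +3.0 kcal/mol and +4.5 kcal/mol; this step lies over the upper end of that span.

The barrier at B3LYP-D3(BJ)/def2-SVP with the class's median added came within 0.8 kcal/mol of the barrier at B3LYP-D3(BJ)/def2-TZVP in eight of ten or more of these steps: allow for as much on a next step of the class.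

For this step the sum did not come within the allowance: 31.0 kcal/mol, 1.0 kcal/mol from its barrier at B3LYP-D3(BJ)/def2-TZVP; taken as it is, the barrier at B3LYP-D3(BJ)/def2-SVP misses that at B3LYP-D3(BJ)/def2-TZVP by 4.8 kcal/mol; this step is itself among the 153 steps counted.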